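`CC[N+:4](=[CH2:9])[O-:7].CCOC[C:8]#[CH:2]>>CCOC[C:8]1=[CH:2][CH2:9][N:4](CC)[O:7]1`

`CC[N+:4](=[CH2:9])[O-:7].COC(=O)OC[C:8]#[CH:2]>>CC[N:4]1[CH2:9][CH:2]=[C:8](COC(=O)OC)[O:7]1`

Taken from left to right as drawn, the one reaction is a 1,3-dipolar cycloaddition of a nitrone to an alkyne and so is the other.

Same in both the ethoxy member and the methoxycarbonyloxy member: the left-hand side holds one nitrone, in which N4 carries an ethyl group, a double bond to the methylene carbon C9 and a single bond to O7, with a positive charge on N4 and a negative charge on O7. Beside it stands a terminal alkyne, with the triple bond C2-C8, a hydrogen on C2 and a methylene carbon on C8. The right-hand side of each reaction is one neutral molecule with a five-membered ring made of N4, C9, C2, C8 and O7. Two bonds are new there: C9-C2 and O7-C8. C9-N4 drops to a single bond, C2-C8 is a double bond on the right-hand side, and both formal charges are gone. The one changed group is ethoxy in the one member and methoxycarbonyloxy in the other. On the left-hand side it hangs through its oxygen on the methylene carbon attached to C8, so it sits one carbon away from C8 and on no atom whose bonds change. On the right-hand side it has that same place, on the methylene carbon outside the ring, one carbon away from the ring atom C8.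

The structures of reactants and products were optimised once, in the gas phase, and both media use them; what is compared throughout is the electronic reaction energy at B3LYP-D3(BJ)/def2-SVP; lower means more negative or less positive, and a lower member is named only where the two differ by more than 1.0 kcal/mol; for both members the reaction energy is taken between the separate, relaxed molecules of the two sides, right-hand side less left-hand side.

In the gas phase the ethoxy member shows a reaction energy of -51.5 kcal/mol, the methoxycarbonyloxy member one of -53.1 kcal/mol: a difference of 1.6 kcal/mol, and the methoxycarbonyloxy member lies lower.

In a conductor-like polarizable continuum model of toluene the reaction energy of the ethoxy member is -48.7 kcal/mol and that of the methoxycarbonyloxy member -50.0 kcal/mol: the methoxycarbonyloxy member is lower in reaction energy by 1.3 kcal/mol.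

On paper, the methoxycarbonyloxy member's reaction forwards and the ethoxy member's backwards add up to an exchange, whose energy is the methoxycarbonyloxy member's reaction energy less the ethoxy member's.

On going from the gas phase to the conductor-like model of toluene the reaction energy of the ethoxy member shifts by +2.8 kcal/mol, the one of the methoxycarbonyloxy member by +3.1 kcal/mol; that takes the difference from -1.6 kcal/mol to -1.3 kcal/mol: a change of 0.3 kcal/mol.

For this class the count runs over 301 pairs, which draw on 307 reactions: this change of medium shifts a reaction energy by 2.9 kcal/mol and the difference within a pair by 0.2 kcal/mol, median sizes; in eight pairs out of ten the difference changes by at most 0.5 kcal/mol; a lower member is named in the gas phase in 193 pairs; in the conductor-like model of toluene that member stays lower in 183, gives way in none, and the call is too close in 10; that count includes this pair.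

For a pair of the class that was not counted, no correction is applied: the difference in the gas phase is taken over in the conductor-like model of toluene, and eight times out of ten that misses by 0.5 kcal/mol or less; of the 193 ranked pairs the ranking survives in 183; the 0.2 kcal/mol of a difference compares with 2.9 kcal/mol for a reaction energy on its own: at least double; agreement between the two settings is counted; the accuracy of the continuum model is a separate matter.

For this pair the rule is off by 0.3 kcal/mol, a miss within the 0.5 kcal/mol that covers eight pairs in ten; in the gas phase as in the conductor-like model of toluene, the lower reaction energy belongs to the methoxycarbonyloxy member.

How often such an estimate holds was counted on some computed cases of the class; for further cases it may hold less often.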